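The bonds at stake in `C[C:7](=[S:4])[O:1][c:2]1ccccc1F>>C[C:7]([S:4][c:2]1ccccc1F)=[O:1]` are C2-S4, which forms, and C2-O1, which breaks. C2 is the ring carbon that carries the migrating group's link to the rest of the molecule, and the fluorine stands on the ring carbon next to it. On the left O1 stands between C2 and C7, and S4 is doubly bonded to C7. On the right S4 stands between C2 and C7, and O1 is doubly bonded to C7. As drawn, O1-C7 rises to a double bond and C7-S4 drops to a single bond.

The step drawn here, read from left to right, is a 1,3 shift of an aryl group from oxygen to sulfur in O-aryl thiono compounds.

Four questions are open. How high is the saddle point between these two structures? From which minimum does the count start? What do other levels give on the same geometries? Where does the step end?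

Take the height. Every energy in this account needs its terms: unless the sentence names something else, read every energy as electronic energy at ωB97M-V/def2-TZVP on geometries from B3LYP-D3(BJ)/def2-SVP in the gas phase and every barrier as measured from the reactant at its lowest located minimum. The climb comes out as a barrier of 43.8 kcal/mol at ωB97M-V/def2-TZVP//B3LYP-D3(BJ)/def2-SVP in the gas phase, in electronic energy, above the reactant at its lowest located minimum.

Now the starting point. One molecule, `CC(=S)Oc1ccccc1F`, goes in, and one molecule comes out, so there is one reactant to count from. The minimum at the reactant end of the path is a starting point of its own, and from there the calculation arrives at a barrier of 43.8 kcal/mol at ωB97M-V/def2-TZVP//B3LYP-D3(BJ)/def2-SVP in the gas phase, in electronic energy, above the minimum at the reactant end of the path.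

Next comes the level of theory, with the structures left as they are. What does each level make of this one saddle point? In the calculation, the barrier in electronic energy above the reactant at its lowest located minimum in the gas phase, always with the saddle point and the minima on both sides as optimised at B3LYP-D3(BJ)/def2-SVP, comes to 41.7 kcal/mol at B3LYP-D3(BJ)/def2-SVP, 47.7 kcal/mol at M06-2X/6-31G(d), 40.7 kcal/mol at PBE0-D3(BJ)/def2-TZVP, 43.7 kcal/mol at ωB97X-D/6-311+G(d,p) and 43.8 kcal/mol at ωB97M-V/def2-TZVP.

How large is the shift against the level that produced the geometries? For the first comparison, from B3LYP-D3(BJ)/def2-SVP to M06-2X/6-31G(d)//B3LYP-D3(BJ)/def2-SVP the barrier, counted from the reactant at its lowest located minimum, rises by 6.0 kcal/mol; both barriers are in electronic energy in the gas phase. For the second, from B3LYP-D3(BJ)/def2-SVP to ωB97X-D/6-311+G(d,p)//B3LYP-D3(BJ)/def2-SVP the barrier, counted from the reactant at its lowest located minimum, rises by 2.0 kcal/mol; both barriers are in electronic energy in the gas phase.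

That leaves the far end of the path. The step leads to `C[C:7](=[O:1])[S:4][c:2]1ccccc1F`, where S4 links C2 to C7.

The step has a reaction energy of -12.6 kcal/mol at B3LYP-D3(BJ)/def2-SVP in the gas phase, in electronic energy, between the minima at the two ends of the path.

It also has a reaction energy of -13.8 kcal/mol at ωB97M-V/def2-TZVP//B3LYP-D3(BJ)/def2-SVP in the gas phase, in electronic energy, between the minima at the two ends of the path.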